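`N#C[C:1]([CH:3]=[CH2:7])=[CH2:2].CC(=O)/[CH:5]=[CH:8]/Cl`

Two bonds have to be made: C7-C5 forms and C2-C8 forms. No bond breaks outright. I commit to that and look at what else must shift.

The diene is `N#C[C:1]([CH:3]=[CH2:7])=[CH2:2]`. It carries a cyano group on C1. Its ends are the methylene carbons C7 and C2. The other molecule is `CC(=O)/[CH:5]=[CH:8]/Cl`, with an acetyl group on C5 and a chlorine on C8. I pair the ends: C7 goes to C5, C2 goes to C8.

Now the bookkeeping inside. C7-C3 drops to a single bond. C1-C2 drops to a single bond. C5-C8 drops to a single bond. C3-C1 rises to a double bond. That gives me `CC(=O)[C@@H:5]1[CH2:7][CH:3]=[C:1](C#N)[CH2:2][C@H:8]1Cl`, a six-membered carbocycle with the acetyl group and the chlorine on neighbouring carbons.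

At the saddle point the reacting atoms form a ring of six atoms. The approach is endo and the diene is s-cis. The saddle point and the minima on both sides were optimised at B3LYP-D3(BJ)/def2-SVP in the gas phase. Every other level is a single point on those geometries.

What do I want to know? How high is the barrier at the geometry's own level? What does each other level give for it? By how much does each differ from the starting value?

I fix the convention before any energy: what follows is electronic energy at B3LYP-D3(BJ)/def2-SVP in the gas phase wherever nothing else is named, with each barrier counted from the separated molecules.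

I take the barriers one level after another, and on the geometries optimised at B3LYP-D3(BJ)/def2-SVP, the saddle point's and those of the minima on both sides, the barrier in electronic energy above the separated molecules in the gas phase comes to 10.3 kcal/mol at B3LYP-D3(BJ)/def2-SVP, 14.5 kcal/mol at B3LYP-D3(BJ)/def2-TZVP, 12.1 kcal/mol at PBE0-D3(BJ)/def2-TZVP, 17.1 kcal/mol at ωB97X-D/6-311+G(d,p) and 19.1 kcal/mol at ωB97X-D/def2-TZVP.

Next I ask what the step releases. At the geometry's own level the calculation finds a reaction energy in electronic energy between the separate, relaxed molecules of the two sides at B3LYP-D3(BJ)/def2-SVP in the gas phase that comes to -48.6 kcal/mol. Keeping the name and changing the basis set, I get a reaction energy in electronic energy between the separate, relaxed molecules of the two sides at B3LYP-D3(BJ)/def2-TZVP//B3LYP-D3(BJ)/def2-SVP in the gas phase that comes to -41.0 kcal/mol. The next level yields a reaction energy in electronic energy between the separate, relaxed molecules of the two sides at PBE0-D3(BJ)/def2-TZVP//B3LYP-D3(BJ)/def2-SVP in the gas phase that comes to -52.0 kcal/mol. Then comes a reaction energy in electronic energy between the separate, relaxed molecules of the two sides at ωB97X-D/6-311+G(d,p)//B3LYP-D3(BJ)/def2-SVP in the gas phase that comes to -51.0 kcal/mol. The remaining level has a reaction energy in electronic energy between the separate, relaxed molecules of the two sides at ωB97X-D/def2-TZVP//B3LYP-D3(BJ)/def2-SVP in the gas phase that comes to -48.3 kcal/mol.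

Now the shifts of the barrier, in the same order of levels. In electronic energy in the gas phase, the change from B3LYP-D3(BJ)/def2-SVP to B3LYP-D3(BJ)/def2-TZVP//B3LYP-D3(BJ)/def2-SVP raises the barrier, counted from the separated molecules, by 4.3 kcal/mol. In electronic energy in the gas phase, the change from B3LYP-D3(BJ)/def2-SVP to PBE0-D3(BJ)/def2-TZVP//B3LYP-D3(BJ)/def2-SVP raises the barrier, counted from the separated molecules, by 1.8 kcal/mol. In electronic energy in the gas phase, the change from B3LYP-D3(BJ)/def2-SVP to ωB97X-D/6-311+G(d,p)//B3LYP-D3(BJ)/def2-SVP raises the barrier, counted from the separated molecules, by 6.8 kcal/mol. In electronic energy in the gas phase, the change from B3LYP-D3(BJ)/def2-SVP to ωB97X-D/def2-TZVP//B3LYP-D3(BJ)/def2-SVP raises the barrier, counted from the separated molecules, by 8.8 kcal/mol.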